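`C[C:8]#[N+:6][O-:9].C[C@@H](Br)[CH:1]=[O:3]`

Which bonds have to be made and broken at C8, O3, C1, O9 and N6 in `C[C:8]#[N+:6][O-:9].C[C@@H](Br)[CH:1]=[O:3]>>C[C@@H](Br)[C@@H:1]1[O:9][N:6]=[C:8](C)[O:3]1`? As drawn, from left to right, this step is a 1,3-dipolar cycloaddition of a nitrile oxide to a carbonyl group. Two bonds form: C8-O3 and O9-C1. As drawn, no bond breaks outright. C8-N6 is a triple bond on the left of the drawing and a double bond on the right, and O3-C1 drops to a single bond.

What are the two molecules that meet here? One, `C[C:8]#[N+:6][O-:9]`, is a nitrile oxide, an open chain running from a methyl group through C8 and N6 to O9. C8 carries the methyl group and is triply bonded to N6. N6 bears a formal positive charge, and O9, singly bonded to N6, bears a formal negative charge. The other, `C[C@@H](Br)[CH:1]=[O:3]`, is an aldehyde: C1 carries one hydrogen and is doubly bonded to O3.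

What stands next to the reacting atoms of the aldehyde? The neighbour of C1 is a stereocentre bearing a bromine atom, a methyl group and a hydrogen. None of its bonds is among those that change, and it is drawn with the same arrangement on both sides.

What is new in the product? `C[C:8]1=[N:6][O:9][C@@H:1]([C@@H](C)Br)[O:3]1` holds a ring of five atoms, C1, O9, N6, C8 and O3, closed by the new bonds C8-O3 and O9-C1. C8 still bears its methyl group, C1 bears its hydrogen and the bromine-bearing side chain and is now a stereocentre, and N6 and O9 carry no formal charge.

How are the reacting atoms arranged at the transition state? In the calculation they form a ring of five atoms.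

On geometries from B3LYP-D3(BJ)/def2-SVP throughout: electronic energies in the gas phase, with barriers from the separated molecules. This step's barrier reads 6.9 kcal/mol at B3LYP-D3(BJ)/def2-SVP and 8.9 kcal/mol at B3LYP-D3(BJ)/def2-TZVP, a move by +2.0 kcal/mol. The 47 steps of its class computed alike show +2.7 kcal/mol in the median for that change, eight of ten between +1.5 kcal/mol and +3.6 kcal/mol: this step lies inside that span. For a next step of this class computed alike: add the class's median to the barrier at B3LYP-D3(BJ)/def2-SVP and allow for 1.2 kcal/mol: in eight of ten or more of these steps the sum lay that near the barrier at B3LYP-D3(BJ)/def2-TZVP. For this step too the sum came within the allowance: 9.6 kcal/mol, 0.7 kcal/mol from its barrier at B3LYP-D3(BJ)/def2-TZVP; with nothing added the two barriers lie 2.0 kcal/mol apart; this step is one of the 47 steps counted.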